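`[H]/N=[C:2](\N)[CH:4]=O.C[CH:5]=[CH2:7]`

An imine nitrogen and an amino group sit on C2, a formyl oxygen and a hydrogen on C4, a methyl group and a hydrogen on C5, and two hydrogens on C7, in the step `[H]/N=[C:2](\N)[CH:4]=O.C[CH:5]=[CH2:7]>>[H]/N=[C:2](\N)[C@@H:5](C)[CH2:7][CH:4]=O`. Its class: steps of two public data sets, computed anew, in which bonds between the same elements form, break and change their order in the same pattern. The first reactant, `[H]/N=[C:2](\N)[CH:4]=O`, is a molecule with two carbons. C2 has a double bond to the imine nitrogen, which holds one hydrogen, and a single bond to the nitrogen of the amino group. C4 is the carbon of a formyl group, with its hydrogen and its double bond to oxygen. The one carbon-carbon bond of this molecule is C2-C4, a single bond joining these two groups. The second reactant, `C[CH:5]=[CH2:7]`, is propene. Its double bond joins C5, the inner alkene carbon, to C7, the methylene end. The reacting atoms are these four carbons; the two nitrogens, the oxygen and the methyl group are attached to them and keep their bonds in the step. C5-C2 forms, and C7-C4 forms. C2-C4 breaks. C5-C7 drops to a single bond. At the saddle point the reacting atoms C2, C4, C5 and C7 form a ring of four atoms. The product, `[H]/N=[C:2](\N)[C@@H:5](C)[CH2:7][CH:4]=O`, is an open chain in which the two propene carbons stand between the amidine carbon and the formyl carbon. Its new bonds are C5-C2 and C7-C4: C5 now bears C2, C7, the methyl group and one hydrogen, and is drawn with a defined configuration, while C7 is a methylene group bearing the formyl carbon C4. Both barriers are electronic energies in the gas phase, counted from the separated molecules, on geometries from B3LYP-D3(BJ)/def2-SVP. -6.6 kcal/mol: by so much this step's barrier moves from B3LYP/def2-SVP, 58.3 kcal/mol, to B3LYP-D3(BJ)/def2-SVP, 51.7 kcal/mol. Eight of ten of the 189 steps of its class computed alike show a move between -8.6 kcal/mol and -5.6 kcal/mol, with a median of -7.1 kcal/mol: this step lies inside that span. The barrier at B3LYP/def2-SVP with the class's median added came within 1.5 kcal/mol of the barrier at B3LYP-D3(BJ)/def2-SVP in eight of ten or more of these steps: allow for as much on a next step of the class. This step's own sum, 51.2 kcal/mol, misses its barrier at B3LYP-D3(BJ)/def2-SVP by 0.5 kcal/mol: within the allowance; taken as it is, the barrier at B3LYP/def2-SVP misses that at B3LYP-D3(BJ)/def2-SVP by 6.6 kcal/mol; this step is itself among the 189 steps counted.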